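In `Fc1cc(F)cc([C@H:3]2O[CH2:7][CH:1]=[CH:4]2)c1>>Fc1cc(F)cc(-[c:3]2o[cH:7][cH:1][cH:4]2)c1.[H][H]`, a difluorophenyl group and the ring oxygen sit on C3, and the same oxygen sits on C7. As drawn, from left to right, this step is a loss of dihydrogen from a five-membered ring (a 1,4-elimination across the ring).

The molecule on the left is a dihydrofuran: a ring of five atoms, made up of the oxygen, C3, C4, C1 and C7, with a double bond between C1 and C4. Besides the oxygen and C4, C3 carries H3 and the aryl group, and these four different neighbours make C3 a stereocentre as drawn. The aryl group is a phenyl ring with two fluorines, each meta to the ring carbon bonded to C3. C7 is a methylene carbon on the other side of the oxygen. It carries H7 and a second hydrogen, and its remaining ring neighbour is C1. The two hydrogens that are lost, H3 and H7, stand on the two carbons bonded to the oxygen. C1 and C4 each bear one hydrogen and lie between those two carbons.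

Two bonds break, H3-C3 and C7-H7, and the new bond H3-H7 forms between the two hydrogens that are set free, giving dihydrogen as the second product. The ring keeps all five of its atoms, and both carbon-oxygen bonds of the ring stay single as drawn. Within the ring, C3-C4 rises to a double bond, C1-C7 rises to a double bond, and C4-C1 drops to a single bond. What is new in the product is a furan ring, in which C3 bears the aryl group as its one substituent and C7 bears a single hydrogen; the stereocentre at C3 is gone.

B3LYP-D3(BJ)/def2-SVP, gas phase, for energies, geometries and harmonic frequencies alike; in this class one molecule passes through the saddle point, and both barriers count from the reactant at its lowest located minimum. Added here is the change in zero-point energy, the energy that a molecule's vibrations keep even at absolute zero. In electronic energy 48.7 kcal/mol, with zero-point energy 44.0 kcal/mol: this reaction's correction comes to -4.7 kcal/mol. 159 reactions counted for the class: a median correction of -4.6 kcal/mol, four in five between -5.1 kcal/mol and -4.5 kcal/mol. For a further reaction of the class: its electronic barrier less 4.6 kcal/mol, margin 0.5 kcal/mol: enough in at least four of five counted reactions. Here: 48.7 kcal/mol less 4.6 kcal/mol leaves 44.1 kcal/mol, against 44.0 kcal/mol computed: 0.1 kcal/mol apart, inside the margin.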